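Which bonds change when the open chain of this step closes to a ring?

Start with the drawing, `O=[C:9]=[CH:7]/[CH:8]=[C:5](/OC(F)(F)F)[CH:6]=[CH2:4]>>O=[C:9]1[CH2:4][CH:6]=[C:5](OC(F)(F)F)[CH:8]=[CH:7]1`, and with what sits at its two ends. C9 carries the ketene oxygen and no hydrogen. C4 is a methylene end with two hydrogens. The trifluoromethoxy group stands on C5, two bonds along the chain from C4, and C5 bears no hydrogen.

As drawn, from left to right, this step is a six-electron ring closure of a dienylketene to a cyclohexa-2,4-dienone.

On the left stands `[CH2:4]=[CH:6]/[C:5](=[CH:8]\[CH:7]=[C:9]=O)OC(F)(F)F`, an open chain with the ketene at one end and a vinyl group at the other. On the right stands `O=[C:9]1[CH:7]=[CH:8][C:5](OC(F)(F)F)=[CH:6][CH2:4]1`, a six-membered ring that holds a ketone carbonyl and a methylene group. One bond is new on the product side: C9-C4 forms and joins the two ends of the chain, and this closes the ring. No bond is gone entirely. Three drawn double bonds are lost as such: C9-C7, C8-C5 and C6-C4 each drops to a single bond. C7-C8 and C5-C6 each rises to a double bond. C4 is now the one ring carbon with two hydrogens, and it stands next to the carbonyl carbon C9. The trifluoromethoxy group stands on the new C5-C6 double bond.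

Everything here is at B3LYP-D3(BJ)/def2-SVP in the gas phase, the geometries and harmonic frequencies too; for both reaction energies the reactant side's energy is taken off the product side's: a difference between the reactant and the product, each at its lowest located minimum; throughout this class one molecule becomes another; free energies are for ideal gases at 298.15 K, each species at 1 atm. In electronic energy the reaction energy is -24.1 kcal/mol, in free energy -21.4 kcal/mol: this step's correction comes to +2.7 kcal/mol. The entropy term alone comes to +1.7 kcal/mol: as many molecules leave as entered, and what changes is mostly vibration; beside the entropy term stands +1.0 kcal/mol of zero-point energy and thermal enthalpy. Whatever the class, over 14,077 computed steps in which one molecule becomes another, the largest with 26 non-hydrogen atoms, around a median of 0.0 kcal/mol, four in five of the corrections lie from -1.7 kcal/mol to +2.8 kcal/mol; so a step of no known class is estimated by its electronic reaction energy unchanged, with 2.8 kcal/mol as the margin. In this one class 127 steps are counted: median correction +3.4 kcal/mol, four fifths of them between +2.6 kcal/mol and +4.3 kcal/mol; this step's own correction lies inside that range. With the class known, add 3.4 kcal/mol to a further step's electronic reaction energy to get the one in free energy, with a margin of 0.9 kcal/mol, as far as that range reaches from the median; a margin here is on the correction alone, not on the reaction energy's own accuracy. This step by the coarser rule: -24.1 kcal/mol unchanged, against -21.4 kcal/mol from the calculation, a gap of 2.7 kcal/mol, inside that rule's margin of 2.8 kcal/mol. Worked with the class's median, -24.1 kcal/mol plus 3.4 kcal/mol comes to -20.7 kcal/mol, 0.7 kcal/mol from the computed -21.4 kcal/mol, inside the class's margin of 0.9 kcal/mol; on this step the class's rule is the closer of the two.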